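Start with what sits on the reacting atoms as drawn: `[CH:4]#[N+:1][NH-:5].CC(=O)O[C:3]1=[CH:7]CCC1>>CC(=O)O[C@:3]12CCC[C@H:7]1[NH:5][N:1]=[CH:4]2`. As drawn, from left to right, this step is a 1,3-dipolar cycloaddition of a nitrile imine to an alkene.

The nitrile imine `[CH:4]#[N+:1][NH-:5]` is a chain of three heavy atoms, C4, N1 and N5, with hydrogen as the sole substituent at each end: C4 carries one hydrogen and N5 carries one hydrogen. N1, in the middle, has the formal positive charge and is bonded to just those two neighbours. N5 has the formal negative charge. C4 is triply bonded to N1, and N1 is singly bonded to N5.

The alkene `CC(=O)O[C:3]1=[CH:7]CCC1` is a five-membered carbocycle with its double bond between C3 and C7. C3 carries the acetate oxygen, so an ester group sits directly on a reacting atom, and C3 has no hydrogen. C7 carries one hydrogen. The other three ring atoms are methylenes, one next to C3 and one next to C7, and none of them is touched in this step. The carbonyl and methyl of the acetate group also stay as drawn.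

Now the pairing: C4 goes onto the ester-bearing carbon and N5 goes onto C7. C4-C3 forms and N5-C7 forms. C3-C7 drops to a single bond. C4-N1 drops to a double bond.

In the product `CC(=O)O[C@:3]12CCC[C@H:7]1[NH:5][N:1]=[CH:4]2`, a new five-membered ring runs through C3, C4, N1, N5 and C7, fused to the carbocycle along C3-C7. C3 is now a quaternary stereocentre bearing the ester oxygen, C4, C7 and a methylene; C7 is a stereocentre bearing N5 and its hydrogen; N5 keeps its hydrogen, and the formal charges are gone.

The geometries come from B3LYP-D3(BJ)/def2-SVP; the barriers, electronic energies in the gas phase, count from the separated molecules. This step's barrier is 4.8 kcal/mol at B3LYP-D3(BJ)/def2-SVP and 8.2 kcal/mol at ωB97M-V/def2-TZVP: it moves by +3.4 kcal/mol. In its class, 173 steps computed alike, the same change comes to +3.7 kcal/mol in the median and to between +3.0 kcal/mol and +5.3 kcal/mol in eight of ten: this step lies inside that span. A next step of this class computed alike: its barrier at B3LYP-D3(BJ)/def2-SVP plus the class's median, give or take 1.6 kcal/mol, is what to expect at ωB97M-V/def2-TZVP: it held in eight of ten or more of these steps. Tried on this step: 8.5 kcal/mol expected, 8.2 kcal/mol found at ωB97M-V/def2-TZVP: off by 0.3 kcal/mol, inside the allowance.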